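Which bonds change in this step, and what sits at its reacting atoms? As drawn in `CC[C@:5]1(c2ccccn2)[CH2:2][C:9](=O)[O:6]1>>CC[C:5](c1ccccn1)=[CH2:2].O=[C:9]=[O:6]`, C5 bears an ethyl group and a pyridine ring, attached through the ring carbon next to the nitrogen, while C2 is a methylene carbon with two hydrogens and C9 bears a carbonyl oxygen. The step drawn here, read from left to right, is a loss of carbon dioxide from a beta-lactone ([2+2] cycloreversion to an alkene). The reactant `CC[C@:5]1(c2ccccn2)[CH2:2][C:9](=O)[O:6]1` is a four-membered lactone. Its ring atoms, in order, are C5, C2, C9 and O6, with O6 as the ring oxygen of the ester group. C5 carries no hydrogen, and its four bonds go to the ethyl group, the pyridine ring, C2 and O6, which makes it the stereocentre of the lactone. Two bonds break: C2-C9 and C5-O6. C2-C5 rises to a double bond in the alkene `[CH2:2]=[C:5](CC)c1ccccn1`, whose methylene end is C2. C5 is an alkene carbon there and no stereocentre. O6-C9 rises to a double bond in `O=[C:9]=[O:6]`, and O6 and the carbonyl oxygen are the two oxygens on C9 in that molecule. A solvent model enters by single points alone, on the geometries optimised in the gas phase; as its zero a barrier has the reactant at its lowest located minimum; barriers are told in electronic energy, at B3LYP-D3(BJ)/def2-SVP. This step's barrier stands at 32.8 kcal/mol in the gas phase and at 30.3 kcal/mol in a conductor-like polarizable continuum model of toluene; that makes a shift of -2.5 kcal/mol. Across the 172 steps counted in this class, the same change of medium shifts the barrier by -2.1 kcal/mol in the median, and by -3.5 kcal/mol to -0.3 kcal/mol in eight of ten; this step is one of the counted; it lies within that span. Turning to a further step of this class, the class's rule gives that step's barrier in the conductor-like model of toluene as the one in the gas phase less 2.1 kcal/mol; the margin that goes with the estimate is 1.8 kcal/mol, the farthest that the span runs from its median; that margin is on the change of medium alone; with 1.8 kcal/mol of margin on 2.1 kcal/mol, eight cases of ten share the sign of the shift, while its size runs from -3.5 kcal/mol to -0.3 kcal/mol. On the present step 32.8 kcal/mol less 2.1 kcal/mol comes out at 30.7 kcal/mol, beside 30.3 kcal/mol computed in the conductor-like model of toluene, a distance of 0.4 kcal/mol, inside the margin; with nothing taken off the gap would be 2.5 kcal/mol. With the geometries unchanged, a better level, ωB97M-V/def2-TZVP, gives this step a gas-phase barrier of 40.1 kcal/mol.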